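Question: for the addition of `CC(=O)C=[N+]=[N-]` to `C=C(C)CC`, follow the reaction along its computed path and state where the transition state lies, how the two new bonds stand relative to each other, and how high the barrier is.

Answer. At the reactant end the two molecules are separate. In the diazo ketone `CC(=O)[CH:1]=[N+:2]=[N-:7]`, C1 carries the acetyl group and a hydrogen and is drawn with a double bond to N2; N2 bears the formal positive charge and N7, the terminal nitrogen, the formal negative charge. In the alkene `CC[C:9](C)=[CH2:8]`, C9 carries a methyl and an ethyl group, and C8 is the methylene end. The product `CC[C@@:9]1(C)[C@@H:1](C(C)=O)[N:2]=[N:7][CH2:8]1` contains a ring of five atoms made of C1, N2, N7, C8 and C9. Reading the two sides against each other gives the bond changes. C1-C9 forms and N7-C8 forms. C1-N2 drops to a single bond, and C9-C8 drops to a single bond as well. In the product, N2 and N7 are drawn with a double bond between them and without formal charges. The whole change is `CC(=O)[CH:1]=[N+:2]=[N-:7].CC[C:9](C)=[CH2:8]>>CC[C@@:9]1(C)[C@@H:1](C(C)=O)[N:2]=[N:7][CH2:8]1`. At the saddle point the reacting atoms form a ring of five atoms, with the acetyl carbonyl group turned s-trans to the C1-N2 bond.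

Three things are open. How many stages does the path have? Where on it does the transition state stand? Which of the two new bonds has come further there?

Two conventions are needed: by bond order is meant the Wiberg bond order in the IAO basis, and the level is B3LYP-D3(BJ)/def2-SVP in the gas phase and the energies are given in electronic energy, unless something else is named; a barrier is counted from the complex of the two partners.

As to the course of the path, the path has a single stage. The thing to look at near the start of the stretch is the pair of gaps that must close, between C1 and C9 and between N7 and C8. In the calculation, 3% into the stretch of the path in which the bonds change, the electronic energy at B3LYP-D3(BJ)/def2-SVP in the gas phase stands at 13.2 kcal/mol above the complex of the two partners; C1-C9 is 2.69 Å long (bond order 0.05), N7-C8 is 2.51 Å long (0.06).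

Next comes the top of the profile. According to the computed path, the transition state comes at 43% of the stretch of the path in which the bonds change, and judged by how far the bond changes have come, the transition state is early. On the standing of the two new bonds, at the transition state, N7-C8 and C1-C9 are about equally far along. Each bond also has its own midpoint on the path: C1-C9 reaches half of its change at 53% of the stretch of the path in which the bonds change, while N7-C8 reaches half of its change at 51% of that stretch.

How high is the top? The saddle point stands for a barrier of 24.4 kcal/mol in electronic energy above the complex of the two partners at B3LYP-D3(BJ)/def2-SVP in the gas phase. A single-point energy on the same geometry yields a barrier of 27.3 kcal/mol in electronic energy above the complex of the two partners at ωB97M-V/def2-TZVP//B3LYP-D3(BJ)/def2-SVP in the gas phase.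

What remains is the product end, where the same two distances are to be read again, now as bonds of the ring, along with the energy relative to the starting complex. The optimised path shows that 98% into the stretch of the path in which the bonds change, the electronic energy at B3LYP-D3(BJ)/def2-SVP in the gas phase stands at 7.1 kcal/mol below the complex of the two partners; C1-C9 is 1.71 Å long (bond order 0.88), N7-C8 is 1.58 Å long (0.94).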